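Which of all the numbers quoted for this one saddle point is the barrier?

Let us start with the ring of five reacting atoms, in which the bonds change, and with the step as drawn: `c1csc([C:8]#[N+:5][O-:7])c1.O=C/[CH:9]=[CH:1]/C(F)(F)F>>O=C[C@@H:9]1[C:8](c2cccs2)=[N:5][O:7][C@H:1]1C(F)(F)F`. As drawn, from left to right, this step is a 1,3-dipolar cycloaddition of a nitrile oxide to an alkene. The ring holds C8, N5 and O7 of `[O-:7][N+:5]#[C:8]c1cccs1`, and C9 and C1 of `O=C/[CH:9]=[CH:1]/C(F)(F)F`. C8-C9 forms as a new bond, and O7-C1 forms as the second new bond. C9-C1 drops to a single bond. The link between C8 and N5 is drawn triple on the left and double on the right.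

Now to your question, which really comes in three parts. How high is the saddle point? In which kind of energy, and counted from where? And what happens to the figure when the kind of energy or the method is changed? Keep one thing in mind throughout: every barrier below belongs to the same saddle point.

Unless something else is named, barriers are counted from the separated molecules and given in electronic energy, in the gas phase, at ωB97M-V/def2-TZVP//B3LYP-D3(BJ)/def2-SVP. On that footing, the calculation gives an 8.5 kcal/mol barrier at ωB97M-V/def2-TZVP//B3LYP-D3(BJ)/def2-SVP in the gas phase, in electronic energy, above the separated molecules.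

Let us walk along the kinds of energy, one at a time. The next kind brings a 9.3 kcal/mol barrier at ωB97M-V/def2-TZVP//B3LYP-D3(BJ)/def2-SVP in the gas phase, in electronic energy with zero-point energy, above the separated molecules. Put as a shift, at B3LYP-D3(BJ)/def2-SVP in the gas phase, electronic energy with zero-point energy in place of electronic energy moves the barrier, counted from the separated molecules, by 0.8 kcal/mol: the two values count as about the same. Then comes an 8.8 kcal/mol barrier at ωB97M-V/def2-TZVP//B3LYP-D3(BJ)/def2-SVP in the gas phase, in enthalpy, above the separated molecules. As a shift, at B3LYP-D3(BJ)/def2-SVP in the gas phase, enthalpy in place of electronic energy moves the barrier, counted from the separated molecules, by 0.3 kcal/mol: the two values count as about the same.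

Free energy is the next stop. The free energy of activation is the difference in Gibbs free energy between the transition state and the starting molecules, at a stated temperature and standard state. Its harmonic form gives a 22.6 kcal/mol barrier at ωB97M-V/def2-TZVP//B3LYP-D3(BJ)/def2-SVP in the gas phase, in free energy (harmonic, 1 atm), above the separated molecules. As a shift, at B3LYP-D3(BJ)/def2-SVP in the gas phase, free energy (harmonic, 1 atm) in place of electronic energy raises the barrier, counted from the separated molecules, by 14.1 kcal/mol. A separate treatment of the low modes gives a 23.6 kcal/mol barrier at ωB97M-V/def2-TZVP//B3LYP-D3(BJ)/def2-SVP in the gas phase, in free energy (low modes after Grimme, 1 atm), above the separated molecules. Now change the standard state. The harmonic form then gives a 20.7 kcal/mol barrier at ωB97M-V/def2-TZVP//B3LYP-D3(BJ)/def2-SVP in the gas phase, in free energy (harmonic, 1 M), above the separated molecules. With the low modes treated separately as well, the step has a 21.7 kcal/mol barrier at ωB97M-V/def2-TZVP//B3LYP-D3(BJ)/def2-SVP in the gas phase, in free energy (low modes after Grimme, 1 M), above the separated molecules. As a shift, at B3LYP-D3(BJ)/def2-SVP in the gas phase, free energy (low modes after Grimme, 1 M) in place of electronic energy raises the barrier, counted from the separated molecules, by 13.2 kcal/mol.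

Next, leave the geometries alone and swap the method. Level after level on the same structures (the saddle point and the minima on both sides, from B3LYP-D3(BJ)/def2-SVP), the barrier in electronic energy above the separated molecules in the gas phase reads 3.8 kcal/mol at B3LYP-D3(BJ)/def2-SVP, 11.6 kcal/mol at M06-2X/def2-TZVP, 9.9 kcal/mol at ωB97X-D/6-311+G(d,p) and 8.5 kcal/mol at ωB97M-V/def2-TZVP. Measured one method at a time, from B3LYP-D3(BJ)/def2-SVP to M06-2X/def2-TZVP//B3LYP-D3(BJ)/def2-SVP the barrier, counted from the separated molecules, rises by 7.8 kcal/mol; both barriers are in electronic energy in the gas phase. Likewise, from B3LYP-D3(BJ)/def2-SVP to ωB97X-D/6-311+G(d,p)//B3LYP-D3(BJ)/def2-SVP the barrier, counted from the separated molecules, rises by 6.1 kcal/mol; both barriers are in electronic energy in the gas phase.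

The step leads to `O=C[C@@H]1C(c2cccs2)=NO[C@H]1C(F)(F)F`, where the new ring is closed. The path shows a -32.3 kcal/mol reaction energy at B3LYP-D3(BJ)/def2-SVP in the gas phase, in electronic energy, between the minima at the two ends of the path. It also shows a -42.6 kcal/mol reaction energy at ωB97M-V/def2-TZVP//B3LYP-D3(BJ)/def2-SVP in the gas phase, in electronic energy, between the minima at the two ends of the path.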